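How high is the barrier in each of these molecules? Before any energy, I want to read the drawings. Each shows a turn around the carbon-nitrogen bond in a urea. In every case the carbonyl carbon holds a second nitrogen as well, and I follow the bond to one nitrogen alone. A neural network potential named OrbMol v2 produced structures and energies.

Start with `c1c(-n2cc(C)s/c2=N/[C:3]([N:2]([CH3:1])[CH3:5])=[O:4])cc(cc1)C(F)(F)F`, case A. The moving part joins the carbonyl carbon C3 to N2, and N2 carries the methyl groups C1 and C5. On its other side, C3 holds a nitrogen that is double-bonded to a carbon of a ring containing sulfur and nitrogen. That ring has a methyl group and, on its ring nitrogen, a phenyl ring bearing a trifluoromethyl group. The side of O4 of case A is held by C5 in the form it leaves and by C1 in the form it reaches. The drawing makes C5 and C1 of case A equivalent: the two ends differ only in how the rest is folded.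

Next is `C1[C@@H:9]2[C@H](CCC1)C(=O)C[CH2:6][N:8]2[C:10](Nc1ccnc(Cl)n1)=[O:7]`, case B. Here N8 sits inside a ring that contains a ketone, and that ring is fused to a cyclohexane ring. C9 is a ring-fusion carbon and C6 is a methylene. The carbonyl carbon C10 also holds an amino nitrogen attached to a chloropyrimidine ring. C9 and C6 of case B trade places: C9 is on the side of O7 in the form it leaves, C6 in the form it reaches.

Last comes `c1(N[C:12](=[O:15])[N:14]2[CH2:13][C@@]3(C[CH2:11]2)CCCOC3)nc2c(c(OC)ccc2-c2cnn(c2)C)[nH]1`, case C. N14 belongs to a pyrrolidine ring that is spiro-joined to an oxygen-containing ring. C11 and C13 are both methylenes: C13 is bonded directly to the spiro carbon, and C11 sits one carbon away from it. The carbonyl carbon C12 also holds an amino nitrogen on a benzimidazole, which carries a methoxy group and a methylpyrazole ring. C13 and C11 of case C trade places: C13 is on the side of O15 in the form it leaves, C11 in the form it reaches.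

Side by side, the moving nitrogen has open methyl groups in case A and sits in a ring in cases B and C. The other urea nitrogen holds a hydrogen and an aromatic ring in cases B and C, while in case A it has a double bond to its ring carbon. One way over the top was computed in each molecule, and others may exist. How do the barriers rank?

In the form it leaves C3-N2 of case A is 1.36 Å, at the saddle point 1.44 Å, in the form it reaches 1.36 Å. In the form it leaves C10-N8 of case B is 1.38 Å, at the transition state 1.43 Å, in the form it reaches 1.41 Å. C12-N14 of case C goes from 1.35 Å in the form it leaves to 1.43 Å in the transition structure and to 1.35 Å in the form it reaches. The potential mimics ωB97M-V/def2-TZVPD. Now the energies, one molecule at a time. Numbers mean gas-phase electronic energy, counted from the starting minimum. The calculation gives a climb of 17.1 kcal/mol to the saddle point for case A and a climb of 5.5 kcal/mol to the saddle point for case B. Then comes a climb of 11.2 kcal/mol to the saddle point for case C. Each barrier comes from one starting conformer only. End minus start of case A is 0.2 kcal/mol, too little to call one the lower. The end of case B lies 4.5 kcal/mol above the start. The end minus the start of case C is 0.7 kcal/mol, too little to call one the lower. From the lowest barrier to the highest the order is case B, case C, case A. I keep the ring systems and aromatic groups from the drawings in view when I read that order. The molecules differ in more than the groups beside the axis.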